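What can we say about this barrier before anything is computed for this molecule? Let us put the two partners on the board and read them. One is `C[CH:4]=[O:2]`, with a double bond between C4 and O2. Beside it stands `C=[C:3]=[N:9]N`, where C3 sits in the middle of two cumulated double bonds and N9 carries an amino group. The product is `C=[C:3]1[O:2][CH:4](C)[N:9]1N`, a ring of four atoms as drawn, made of C3, O2, C4 and N9, with the methylene group still outside on C3.

The drawings tell us which bonds are touched. C4-N9 forms. O2-C3 forms. C4-O2 drops to a single bond, and N9-C3 drops to a single bond as well. The whole event reads `C[CH:4]=[O:2].C=[C:3]=[N:9]N>>C=[C:3]1[O:2][CH:4](C)[N:9]1N`.

Now we look for relatives of this reaction and ask by what they belong with it. The members of the class share this much: C4-N9 and O2-C3 form, and C4-O2 and N9-C3 change their bond order, from two reactant molecules, in the RGD1 data set, computed anew at B3LYP-D3(BJ)/def2-SVP. Nothing else is shared by rule. The numbers of the class are counted over the 34 reactions of this class from the RGD1 data set that we have computed anew, each with a path of our own that joins its two ends.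

Before we write an energy on the board we fix our convention: what follows is electronic energy at ωB97M-V/def2-TZVP on geometries from B3LYP-D3(BJ)/def2-SVP in the gas phase wherever nothing else is named, with each barrier counted from the complex of the two partners. How high do these relatives lie? Counting over them, we find a median barrier of the class of 41.6 kcal/mol in electronic energy above the complex of the two partners. That median is our anchor; it is a median, and it is not this reaction's barrier. Toward the bottom of the spread we have a 10th-percentile barrier of the class of 26.3 kcal/mol. On the product side, the count yields a median reaction energy of the class of 15.1 kcal/mol in electronic energy.

What does the card then say for our own case? Here the class card's estimate of 42.1 kcal/mol for the barrier in electronic energy above the complex of the two partners at ωB97M-V/def2-TZVP//B3LYP-D3(BJ)/def2-SVP in the gas phase, made without this reaction, came out 1.8 kcal/mol too high. How well does this way of estimating do over the whole set? The count returns a mean absolute error of 10.0 kcal/mol for the card's own estimate of the barrier in electronic energy (the median of the other members), each member left out in turn.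

Now to the reaction's own energies. The calculation finds a 40.3 kcal/mol barrier in electronic energy above the complex of the two partners at ωB97M-V/def2-TZVP//B3LYP-D3(BJ)/def2-SVP in the gas phase. Across the path we get a reaction energy of -12.6 kcal/mol in electronic energy between the minima at the two ends of the path at ωB97M-V/def2-TZVP//B3LYP-D3(BJ)/def2-SVP in the gas phase.

The lengths remain. The reacting atoms form a ring of four atoms at the transition state, and we ask how far apart the two closing pairs stand there. For the carbon-nitrogen contact, the set shows a median C4-N9 length of 1.96 Å at the transition states of the class, framed by a 10th-percentile C4-N9 length of 1.54 Å and a 90th-percentile C4-N9 length of 2.22 Å. For our case, the class card's estimate of 1.98 Å for C4-N9 at the transition state, made without this reaction, came out 0.41 Å too long. For the carbon-oxygen contact, the class card's estimate of 1.82 Å for O2-C3 at the transition state, made without this reaction, came out 0.27 Å too short. The optimised saddle point itself has lengths of 1.57 Å for C4-N9 and 2.09 Å for O2-C3 at the transition state. Which of the two new bonds has come further, and where on the path are we? One word on terms: by bond order is meant the Wiberg bond order in the IAO basis, at B3LYP-D3(BJ)/def2-SVP. On that scale, at the transition state, C4-N9 is further along than O2-C3, and the saddle point is central.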